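Which bonds change in `Cl[C:5]#[N+:1][O-:4].C[C@H](Br)[CH:8]=[O:9]>>C[C@H](Br)[C@H:8]1[O:4][N:1]=[C:5](Cl)[O:9]1`, and what barrier goes with that step?

The step drawn here, read from left to right, is a 1,3-dipolar cycloaddition of a nitrile oxide to a carbonyl group.

Two bonds have to be made, C5-O9 and O4-C8, and each joins one end of the nitrile oxide to one end of the carbonyl group. The nitrile oxide is the chain C5, N1, O4, with a chlorine on C5, a triple bond C5-N1, a formal positive charge on N1 and a formal negative charge on O4. The aldehyde has its carbonyl group at C8, which bears one hydrogen and a carbon carrying bromine, a methyl group and a hydrogen. In the product, C5-N1 is drawn as a double bond and O9-C8 drops to a single bond. C8, O4, N1, C5 and O9 make up a ring of five atoms there, with no formal charges, and C8 is drawn as a stereocentre.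

As its zero a barrier has the separated molecules; the barriers told here are electronic energies, all at B3LYP-D3(BJ)/def2-SVP; the geometries are those optimised in the gas phase, and a solvent model enters by single-point energies on them. For this step a barrier of 5.3 kcal/mol in the gas phase stands beside one of 8.2 kcal/mol in a conductor-like polarizable continuum model of acetonitrile, and the shift is +2.9 kcal/mol. Looking at all 72 counted steps of this class, the median shift of the barrier is +2.8 kcal/mol; eight of ten lie between +2.3 kcal/mol and +3.5 kcal/mol; this step, itself counted, lies within that span. Where a further step of this class comes in, the class's rule gives that step's barrier in the conductor-like model of acetonitrile as the one in the gas phase plus 2.8 kcal/mol; the margin that goes with the estimate is 0.7 kcal/mol, the farthest that the span runs from its median; the margin is as wide as the shift scatters in the class and says nothing of a model's accuracy. For the step at hand, 5.3 kcal/mol plus 2.8 kcal/mol gives 8.1 kcal/mol; in the conductor-like model of acetonitrile the calculation finds 8.2 kcal/mol; the two lie 0.1 kcal/mol apart, inside the margin; had nothing been added, 2.9 kcal/mol would lie between the two.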